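The forecaster could see the structures, the bonds that change, the level and the medium. It could see no number of the calculation.

The step is drawn as `C=C/[CH:4]=[N+:1](/C)[CH2-:7].COC(=O)OC[C:3]#[CH:9]>>C=C[C@@H:4]1[N:1](C)[CH2:7][CH:9]=[C:3]1COC(=O)OC`. The step drawn here, read from left to right, is a 1,3-dipolar cycloaddition of an azomethine ylide to an alkyne. Partner A is `C=C/[CH:4]=[N+:1](\[CH2-:7])C`, which bears N1, C4 and C7, and partner B is `[CH:9]#[C:3]COC(=O)OC`, which bears C3 and C9.

What can be read off these drawings? In partner A, N1 carries a methyl group and stands between C4 and C7. C4 bears the vinyl group, and C7 is a bare methylene end. In partner B, C9 is the terminal alkyne carbon, and C3 bears the methylene group that links the alkyne to the carbonate. Two bonds form, C4-C3 and C7-C9, and a five-membered ring closes. In the product, C3 and C9 are joined by a double bond, and N1 is singly bonded to both C4 and C7.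

How high would the barrier be? The forecaster judged partner A a reactive dipole. It expected the alkyne of partner B to be a poor partner, with only weak activation from its substituent. It also expected the vinyl group on C4 to add some cost by stabilising the reactant. The forecaster concluded with one figure for the climb from the complex.

How long would the forming bonds be at the transition state? The forecaster reasoned that the bare methylene C7 should be the more nucleophilic end of partner A. It expected the vinyl group to delocalise charge at C4. The forecaster expected C7-C9 to be the shorter of the two forming bonds. It expected C4-C3 to be the longer, since that bond joins the two more substituted atoms. The forecaster concluded with a value for each.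

Where on the path would the transition state lie? The forecaster expected a strongly exothermic step. It concluded that the transition state should be early, with both forming bonds still long next to their product values.

Now to the calculation, and to the height of the barrier. The level is ωB97M-V/def2-TZVP//B3LYP-D3(BJ)/def2-SVP in the gas phase, the energies are given in electronic energy and a barrier is counted from the complex of the two partners, unless something else is named. The calculation arrives at a barrier of 5.1 kcal/mol above the complex of the two partners, in electronic energy at ωB97M-V/def2-TZVP//B3LYP-D3(BJ)/def2-SVP in the gas phase. The blind forecast of 13.0 kcal/mol for the barrier in electronic energy above the complex of the two partners at ωB97M-V/def2-TZVP//B3LYP-D3(BJ)/def2-SVP in the gas phase turned out 7.9 kcal/mol too high. The step as a whole carries a -77.8 kcal/mol reaction energy between the minima at the two ends of the path, in electronic energy at ωB97M-V/def2-TZVP//B3LYP-D3(BJ)/def2-SVP in the gas phase.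

What does it cost to bring the two partners into shape? The electronic distortion energy of partner A at B3LYP-D3(BJ)/def2-SVP in the gas phase, 4.8 kcal/mol, and that of partner B, 5.8 kcal/mol, are about the same. Against this stands an electronic interaction energy of -15.7 kcal/mol between the two distorted partners at the transition state at B3LYP-D3(BJ)/def2-SVP in the gas phase.

Which pairing of frontier orbitals lies closer? Partner A has the HOMO of partner A at -4.2 eV at B3LYP-D3(BJ)/def2-SVP and the LUMO of partner A at -0.9 eV at B3LYP-D3(BJ)/def2-SVP. Partner B has the HOMO of partner B at -7.7 eV at B3LYP-D3(BJ)/def2-SVP and the LUMO of partner B at 0.3 eV at B3LYP-D3(BJ)/def2-SVP. The gap from the HOMO of partner A to the LUMO of partner B at B3LYP-D3(BJ)/def2-SVP, 4.5 eV, is smaller than the gap from the HOMO of partner B to the LUMO of partner A at B3LYP-D3(BJ)/def2-SVP, 6.8 eV.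

What kind of path joins the complex to the ring? The path runs in one stage. Its saddle point carries a single imaginary frequency of 285i cm-1, and of the stretching of the two forming bonds in the imaginary mode, C7-C9 makes up 78%.

How long are the forming bonds at that saddle point? The optimised structure has a C7-C9 distance of 2.34 Å at the transition state. The forecast of 2.22 Å for C7-C9 turned out 0.12 Å too short, which counts as a hit. Across the ring from it lies a C4-C3 distance of 2.67 Å. The forecast of 2.50 Å for C4-C3 turned out 0.17 Å too short. The finished ring has a C7-C9 distance of 1.50 Å at the product end of the path and a C4-C3 distance of 1.52 Å.

How far along the path does the saddle point stand? By bond order is meant the Wiberg bond order in the IAO basis, by charge the IAO charge, at B3LYP-D3(BJ)/def2-SVP. The transition state has a bond order of 0.26 for C7-C9 at the transition state and a bond order of 0.14 for C4-C3. The bonds that the partners bring in stand at a bond order of 1.29 for C4-N1, a bond order of 2.61 for C3-C9 and a bond order of 1.34 for N1-C7. On average the two forming bonds stand at 19% of their change in bond order. The blind forecast that the transition state would be early holds: the saddle point is early.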